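How high is the barrier of this step, if one saddle point can be quoted as several different numbers?

Start with the ring of six atoms in which the bonds change, and read it off the reaction as drawn: `CC(=O)/[CH:7]=[CH:2]/[CH:1]=[CH2:4].c1coc(C[CH:9]=[O:8])n1>>CC(=O)[C@H:7]1[CH:2]=[CH:1][CH2:4][O:8][C@H:9]1Cc1ncco1`. As drawn, from left to right, this step is a hetero-Diels-Alder reaction of a diene with a heterodienophile. Going round the ring you meet C7, C2, C1, C4, O8 and C9. C7-C9 is a new bond and C4-O8 is a new bond, and they close the ring of the product. C9-O8 drops to a single bond, C7-C2 drops to a single bond, C1-C4 drops to a single bond, and C2-C1 rises to a double bond. The transition state is endo, and in it the carbonyl of the acetyl group is s-trans to the reacting C7-C2 double bond.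

So what do we ask of that saddle point? Which kind of energy do we quote, and from which zero do we count?

Let us fix one convention to begin with: the level is ωB97M-V/def2-TZVP//B3LYP-D3(BJ)/def2-SVP in the gas phase, the energies are given in electronic energy and a barrier is counted from the separated molecules, unless something else is named. The step then has a barrier of 22.0 kcal/mol at ωB97M-V/def2-TZVP//B3LYP-D3(BJ)/def2-SVP in the gas phase, in electronic energy, above the separated molecules.

Now go through the kinds of energy, one term at a time. Zero-point energy is the vibrational energy that a molecule keeps in its lowest vibrational state. With that term included, the step has a barrier of 24.6 kcal/mol at ωB97M-V/def2-TZVP//B3LYP-D3(BJ)/def2-SVP in the gas phase, in electronic energy with zero-point energy, above the separated molecules. Next comes a barrier of 23.4 kcal/mol at ωB97M-V/def2-TZVP//B3LYP-D3(BJ)/def2-SVP in the gas phase, in enthalpy, above the separated molecules. After it stands a barrier of 39.2 kcal/mol at ωB97M-V/def2-TZVP//B3LYP-D3(BJ)/def2-SVP in the gas phase, in free energy (harmonic, 1 atm), above the separated molecules. The treatment of low modes is the next choice, and it brings a barrier of 39.8 kcal/mol at ωB97M-V/def2-TZVP//B3LYP-D3(BJ)/def2-SVP in the gas phase, in free energy (low modes after Grimme, 1 atm), above the separated molecules. The standard state is the last choice here, with a barrier of 37.3 kcal/mol at ωB97M-V/def2-TZVP//B3LYP-D3(BJ)/def2-SVP in the gas phase, in free energy (harmonic, 1 M), above the separated molecules and then a barrier of 37.9 kcal/mol at ωB97M-V/def2-TZVP//B3LYP-D3(BJ)/def2-SVP in the gas phase, in free energy (low modes after Grimme, 1 M), above the separated molecules.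

From where is the barrier counted? So far the zero has been the separated molecules. The two molecules also form a complex, and that complex is a starting point of its own. That zero gives the step a barrier of 27.3 kcal/mol at ωB97M-V/def2-TZVP//B3LYP-D3(BJ)/def2-SVP in the gas phase, in electronic energy, above the complex of the two partners. Beside it stands a barrier of 32.0 kcal/mol at ωB97M-V/def2-TZVP//B3LYP-D3(BJ)/def2-SVP in the gas phase, in free energy (harmonic, 1 atm), above the complex of the two partners. Counted from the complex of the two partners the barrier in electronic energy at B3LYP-D3(BJ)/def2-SVP in the gas phase is 7.3 kcal/mol higher than counted from the separated molecules. The depth of the complex is no sharp number here: in a double-zeta basis close partners borrow each other's basis functions, and that lowers both the complex and the transition state by a few kcal/mol against the separated molecules.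

Where does the step lead? The path ends with a reaction energy of -15.4 kcal/mol at B3LYP-D3(BJ)/def2-SVP in the gas phase, in electronic energy, between the minima at the two ends of the path. The calculation gives a reaction energy of -18.9 kcal/mol at ωB97M-V/def2-TZVP//B3LYP-D3(BJ)/def2-SVP in the gas phase, in electronic energy, between the minima at the two ends of the path.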